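Start with the groups at the reacting atoms in `[CH:7]#[N+:6][S-:1].CS(=O)(=O)/[N:4]=[CH:8]/C>>CS(=O)(=O)[N:4]1[S:1][N:6]=[CH:7][C@H:8]1C`. The imine carries a methanesulfonyl group on N4 and a methyl group on C8, and in the other molecule C7 carries a hydrogen. As drawn, from left to right, this step is a 1,3-dipolar cycloaddition of a nitrile sulfide to an imine. This way round is one of two ways in which these two partners could add; calculation alone does not settle which way such partners take in an experiment.

What are the molecules? On the left stand two of them: the nitrile sulfide, a chain of C7, N6 and S1 with a positive formal charge on N6 and a negative one on S1, and the imine, drawn as its E form. On the right stands one molecule, built around a ring of five atoms. Which bonds are new? C7-C8 forms, joining the carbon end of the chain to the imine carbon, and S1-N4 forms, joining the sulfur end to the imine nitrogen. Which are gone? None is lost outright, but C8-N4 drops to a single bond, and C7-N6, a triple bond on the left, is a double bond on the right. What becomes of the formal charges? The product is drawn with none. And C8? On the right it is a stereocentre, drawn as one of its two mirror forms.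

For both reaction energies the reactant side's energy is taken off the product side's: a difference between the separate, relaxed molecules of the two sides; a single level serves throughout, B3LYP-D3(BJ)/def2-SVP in the gas phase, for geometries and harmonic frequencies too; in this class two molecules become one; each species counts as an ideal gas at 1 atm, 298.15 K. This step's reaction energy: -31.5 kcal/mol in electronic energy, -14.7 kcal/mol in free energy; the correction is +16.8 kcal/mol. Two molecules end as one, so free motion has turned into vibration: the entropy term alone comes to +13.8 kcal/mol; the remaining +3.0 kcal/mol of the correction comes from zero-point energy and thermal enthalpy. Over all 22,021 computed steps in which two molecules become one, whatever their class, none larger than 28 non-hydrogen atoms, the corrections centre on a median of +18.1 kcal/mol, with four in five between +16.1 kcal/mol and +19.7 kcal/mol; so a step of no known class is estimated by its electronic reaction energy plus 18.1 kcal/mol, with 2.0 kcal/mol as the margin. That margin comes from the classes counted, most of them cycloadditions, and does not hold for every class: many steps that join two molecules add only about 15 kcal/mol. In this class by itself 69 steps are counted: a median correction of +17.5 kcal/mol, with four in five from +15.9 kcal/mol to +18.8 kcal/mol; the step told here stands inside that range. The finer rule puts the reaction energy in free energy of a further step of the class at its electronic reaction energy plus 17.5 kcal/mol, margin 1.6 kcal/mol, as far as that range reaches from the median; such a margin covers the correction alone and says nothing of how accurate either reaction energy is. Worked on this step, the rule by the count of molecules gives -13.4 kcal/mol; computed: -14.7 kcal/mol; 1.3 kcal/mol apart, inside the count's margin of 2.0 kcal/mol. With the class's median instead, -31.5 kcal/mol plus 17.5 kcal/mol makes -14.0 kcal/mol, 0.7 kcal/mol away from the computed -14.7 kcal/mol, inside the class's margin of 1.6 kcal/mol; of the two the class's rule lands nearer.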